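Which bonds have to be made and broken between the labelled atoms is read from the reaction as drawn: `C1CC1[N+:4](=[CH2:1])[O-:6].FC(F)(F)[N:7]=[CH2:3]>>FC(F)(F)[N:7]1[O:6][N:4](C2CC2)[CH2:1][CH2:3]1`. As drawn, from left to right, this step is a 1,3-dipolar cycloaddition of a nitrone to an imine. This way round is one of two ways in which these two partners could add; calculation alone does not settle which way such partners take in an experiment. The nitrone has its methylene end C1 doubly bonded to N4, and N4, which carries the formal positive charge, also bears a cyclopropyl group and the oxygen O6 with the formal negative charge. The imine has its methylene end C3 doubly bonded to N7, and N7 bears the trifluoromethyl group. Two bonds form: C1-C3 links the two methylene ends, and O6-N7 links the nitrone oxygen to the imine nitrogen. C1-N4 drops to a single bond; C3-N7 drops to a single bond. The product is a neutral five-membered ring in which O6 stands between N4 and N7, the two methylene groups span the same two nitrogens on the other side, N4 bears the cyclopropyl group and N7 bears the trifluoromethyl group. Geometries from B3LYP-D3(BJ)/def2-SVP; on them electronic energies in the gas phase, barriers from the separated molecules. The path computed for this step runs through the endo saddle point, though the exo one is lower in energy. +5.8 kcal/mol: by so much this step's barrier moves from B3LYP-D3(BJ)/def2-SVP, 8.7 kcal/mol, to B3LYP-D3(BJ)/def2-TZVP, 14.5 kcal/mol. In its class 65 steps are computed alike, median move +5.2 kcal/mol; eight of ten moves range from +4.1 kcal/mol to +6.7 kcal/mol: this step lies inside that span. The B3LYP-D3(BJ)/def2-TZVP barrier of a next step computed alike is estimated from its B3LYP-D3(BJ)/def2-SVP barrier by adding the class's median, and 1.5 kcal/mol is the allowance: in the class itself that held for eight of ten or more of the steps. This step's own barriers, 8.7 kcal/mol at B3LYP-D3(BJ)/def2-SVP and 14.5 kcal/mol at B3LYP-D3(BJ)/def2-TZVP, differ by 5.8 kcal/mol; adding the median gives 13.9 kcal/mol and leaves 0.6 kcal/mol: within the allowance. The 65 steps counted do not include this step.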